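I begin with what the forecaster could see. It saw the structures, the bonds that change, the level and the medium. It saw no number of the calculation. I want the same view, so I start from the drawing: `[H]/N=[CH:6]/C.C=C(C)[C:9]#[N:7]>>[H]/N=[C:6](C)\[N:7]=[CH:9]\C(=C)C`. Partner A is `[H]/N=[CH:6]/C`, which bears H6 and C6, and partner B is `C=C(C)[C:9]#[N:7]`, which bears N7 and C9.

I read the drawing slowly. H6 sits on C6. C6 also carries a methyl group and a double bond to a nitrogen with its own hydrogen. C9 is the nitrile carbon, triple-bonded to N7, and it carries the alkenyl group. Now the changes. C9-H6 forms. N7-C6 forms. C6-H6 breaks. C9-N7 is triple on the left of the drawing and double on the right. H6, C6, N7 and C9 make a ring of four atoms at the transition state. That much I commit to.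

Next comes the forecaster's reasoning, step by step. It reasoned that H6 would have to bridge two carbon atoms as they came close to the nitrogen. It thought that the nitrile would have to bend appreciably. The forecaster judged that the hydrogen on C6 would be not especially acidic and that N7 would be only a weak nucleophile. It assumed that the alkenyl group on C9 and the methyl on C6 would each give some help. The forecaster concluded that this help would be modest and that the climb would stay costly. For H6 the forecaster expected a spot roughly midway, with C6-H6 stretched. The forecaster reasoned that N7-C6 would still be long at the transition state, with carbon-nitrogen bond formation trailing the hydrogen transfer. The forecaster pictured the transition state as central.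

Now I turn to the calculation. One convention comes before anything else: energies are given in electronic energy at M06-2X/def2-TZVP//B3LYP-D3(BJ)/def2-SVP in the gas phase, unless something else is named, and a barrier is counted from the complex of the two partners. How high is the climb? The calculation gives a barrier of 86.9 kcal/mol in electronic energy above the complex of the two partners at M06-2X/def2-TZVP//B3LYP-D3(BJ)/def2-SVP in the gas phase. The blind forecast of 46.0 kcal/mol for the barrier in electronic energy above the complex of the two partners at M06-2X/def2-TZVP//B3LYP-D3(BJ)/def2-SVP in the gas phase lies 40.9 kcal/mol under the calculated value. Past the top comes a reaction energy of -5.9 kcal/mol in electronic energy between the minima at the two ends of the path at M06-2X/def2-TZVP//B3LYP-D3(BJ)/def2-SVP in the gas phase.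

Geometry next. I start with the bond that breaks. The path opens with C6-H6 at 1.11 Å at the reactant end of the path. The optimised structure then has C6-H6 at 1.47 Å at the transition state. The forecast of 1.38 Å for C6-H6 is 0.09 Å shorter than the calculated value and counts as a hit.

Now the bond between the two heavy atoms. The path carries it to N7-C6 at 1.41 Å at the product end of the path. The saddle geometry has N7-C6 at 2.04 Å at the transition state. The forecast of 1.75 Å for N7-C6 is 0.29 Å shorter than the calculated value.

The hydrogen's new bond remains. It comes in with C9-H6 at 1.35 Å, then C9-H6 at 1.11 Å at the product end of the path.

Lengths alone leave me short of a full view, and I need a second measure. By bond order is meant the Wiberg bond order in the IAO basis, by charge the IAO charge, at B3LYP-D3(BJ)/def2-SVP. Around the hydrogen I find a bond order of 0.33 for C6-H6 at the transition state and a bond order of 0.45 for C9-H6. The heavy-atom contacts show a bond order of 0.31 for N7-C6 and a bond order of 2.13 for C9-N7.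

Which way does charge go? On the carbon that loses its hydrogen I find a charge of 0.08 e on C6 at the reactant end of the path, and next a charge of 0.29 e on C6 at the transition state. On the nitrile nitrogen I find a charge of -0.25 e on N7 at the reactant end of the path, and next a charge of -0.39 e on N7 at the transition state. Between the molecules, partner A has given up 0.24 e of charge at the transition state, and partner B has taken up 0.24 e of charge at the transition state.

How far has each bond come? C6-H6 has made 65% of its change in bond order at the transition state. For the bond forming to H6, C9-H6 has made 49% of its change in bond order. For the bond between the heavy atoms, N7-C6 has made 29% of its change in bond order. Two comparisons belong here. At the transition state, C6-H6 is further along than C9-H6, and C6-H6 is further along than N7-C6 at the transition state. Along the path the bonds change in one stage. One figure gathers the three bonds: the three forming and breaking bonds have made 48% of their change in bond order on average at the transition state.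

One question remains: where on the path does this geometry sit? The blind forecast that the transition state would be central holds: the transition state is central.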